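Student: If a paper quotes a barrier for this rearrangement, how much does that number depend on the level chosen?

Tutor: Let us begin with the molecule, `[H]/N=[C:1](\[C-:3]=[NH2+:9])[C:2](N)=O`. C1 is the central carbon. It carries a double bond to an imine nitrogen, a single bond to C2 and a single bond to C3. C2 is the carbonyl carbon of a primary amide group. C3 is drawn with a negative formal charge and a double bond to N9, and N9 bears two hydrogens and a positive formal charge. C2 and C3 are both attached to C1 and have no bond to each other.

Now look at the product, `N=[C:1]=[C:3]([C:2](N)=O)[NH2:9]`. The amide group has moved. C2-C1 breaks and C2-C3 forms, so the amide carbon shifts from one carbon to its neighbour. C3-N9 drops to a single bond, which leaves N9 as a plain amino group, and C3-C1 rises to a double bond, so C1 ends with two double bonds. The formal charges are gone. At the saddle point the reacting atoms C1, C2 and C3 form a ring of three atoms.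

The drawing tells us which bonds change. What does the climb to that saddle point cost, and what does the step give back? One convention comes before any energy: the level is B3LYP-D3(BJ)/def2-SVP in the gas phase and the energies are given in electronic energy, unless something else is named; a barrier is counted from the minimum at the reactant end of the path. The saddle point and the minima on both sides were optimised there, and every other level is a single point on those structures.

For the climb the calculation gives a 31.5 kcal/mol barrier in electronic energy above the minimum at the reactant end of the path at B3LYP-D3(BJ)/def2-SVP in the gas phase. From end to end it gives a reaction energy of -17.7 kcal/mol in electronic energy between the minima at the two ends of the path at B3LYP-D3(BJ)/def2-SVP in the gas phase.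

What happens when the dispersion term is left out? The calculation then gives a 31.5 kcal/mol barrier in electronic energy above the minimum at the reactant end of the path at B3LYP/def2-SVP//B3LYP-D3(BJ)/def2-SVP in the gas phase. Stated as a shift, at B3LYP-D3(BJ)/def2-SVP, in electronic energy, the D3(BJ) dispersion term moves the barrier, counted from the minimum at the reactant end of the path, by 0.0 kcal/mol, which counts as about the same.

Next we change the level altogether. The calculation gives a 30.3 kcal/mol barrier in electronic energy above the minimum at the reactant end of the path at M06-2X/def2-TZVP//B3LYP-D3(BJ)/def2-SVP in the gas phase. Against the geometry's own level, going from B3LYP-D3(BJ)/def2-SVP to M06-2X/def2-TZVP//B3LYP-D3(BJ)/def2-SVP, in electronic energy in the gas phase, lowers the barrier, counted from the minimum at the reactant end of the path, by 1.3 kcal/mol. For the ends of the path this level yields a reaction energy of -19.8 kcal/mol in electronic energy between the minima at the two ends of the path at M06-2X/def2-TZVP//B3LYP-D3(BJ)/def2-SVP in the gas phase.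

One level remains. Here the calculation gives a 33.6 kcal/mol barrier in electronic energy above the minimum at the reactant end of the path at ωB97M-V/def2-TZVP//B3LYP-D3(BJ)/def2-SVP in the gas phase, along with a reaction energy of -16.6 kcal/mol in electronic energy between the minima at the two ends of the path at ωB97M-V/def2-TZVP//B3LYP-D3(BJ)/def2-SVP in the gas phase. Against the geometry's own level, going from B3LYP-D3(BJ)/def2-SVP to ωB97M-V/def2-TZVP//B3LYP-D3(BJ)/def2-SVP, in electronic energy in the gas phase, raises the barrier, counted from the minimum at the reactant end of the path, by 2.1 kcal/mol.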